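Bonds to make in `C[N-:1][N+:3]#[C:6]C1CCC1.FC(F)(F)[C:5]#[N:7]>>C[n:1]1[n:3][c:6](C2CCC2)[n:7][c:5]1C(F)(F)F`: C6-N7 and N1-C5. Nothing drawn is cut outright: C6-N3 and N7-C5 are triple on the left and both stay as ring bonds on the right. The product has a five-membered ring of three nitrogens and two carbons. As drawn, from left to right, this step is a 1,3-dipolar cycloaddition of a nitrile imine to a cyano group. Partner A is `C[N-:1][N+:3]#[C:6]C1CCC1`, which bears N1, N3 and C6, and partner B is `[N:7]#[C:5]C(F)(F)F`, which bears C5 and N7.

Substituents next. N1 carries the methyl group and the formal negative charge, N3 the formal positive charge, and C6 the cyclobutyl ring. On the other molecule, C5 bears the trifluoromethyl group and N7 has no substituent. Open questions: how far have the new bonds come at the transition state, which partner gives electrons, and how high is the climb?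

Geometry comes first. The optimised structure has C6-N7 at 2.42 Å and N1-C5 at 2.14 Å at the transition state. For scale, the product ring has C6-N7 measuring 1.37 Å at the product end of the path and N1-C5 measuring 1.36 Å.

Charges are IAO charges and bond orders are Wiberg bond orders in the IAO basis, at B3LYP-D3(BJ)/def2-SVP. The new bonds stand at a bond order of 0.15 for C6-N7 at the transition state and a bond order of 0.26 for N1-C5. The two bonds drawn triple stand at a bond order of 2.19 for C6-N3 and a bond order of 2.63 for N7-C5. Where does that put the saddle point on the path? The two forming bonds have made 15% of their change in bond order on average, and this is an early transition state.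

Which partner gives electrons? Partner A has given up 0.20 e of charge at the transition state, and partner B has taken up 0.20 e of charge at the transition state.

Energies now: what follows is free energy (harmonic, 1 atm) at ωB97M-V/def2-TZVP on geometries from B3LYP-D3(BJ)/def2-SVP in the gas phase, with each barrier counted from the complex of the two partners, wherever nothing else is named. And the frontier orbitals? The gap from the HOMO of partner A to the LUMO of partner B at B3LYP-D3(BJ)/def2-SVP, 4.7 eV, is smaller than the gap from the HOMO of partner B to the LUMO of partner A at B3LYP-D3(BJ)/def2-SVP, 10.5 eV.

What does it cost to bend each partner into shape? The electronic distortion energy of partner B at B3LYP-D3(BJ)/def2-SVP in the gas phase, 6.0 kcal/mol, is smaller than that of partner A, 10.3 kcal/mol. Against that stands an electronic interaction energy of -22.5 kcal/mol between the two distorted partners at the transition state at B3LYP-D3(BJ)/def2-SVP in the gas phase.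

How high is the climb, then? The calculation gives a 6.4 kcal/mol barrier above the complex of the two partners, in free energy (harmonic, 1 atm) at ωB97M-V/def2-TZVP//B3LYP-D3(BJ)/def2-SVP in the gas phase. Where does the step end? The path closes with a -82.9 kcal/mol reaction energy between the minima at the two ends of the path, in free energy (harmonic, 1 atm) at ωB97M-V/def2-TZVP//B3LYP-D3(BJ)/def2-SVP in the gas phase.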